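Bonds to account for in `c1coc([C@H:5]([F:8])[CH2:6][SiH3:7])n1>>[F:8][SiH3:7].c1coc([CH:5]=[CH2:6])n1`: Si7-F8 has to be made, Si7-C6 and C5-F8 have to be broken. As drawn, from left to right, this step is a four-centre beta-elimination of a 2-substituted ethylsilane. The reactant is a two-carbon chain with an oxazole at one end and a silyl group at the other. C5 is a stereocentre, drawn with one hydrogen, F8, C6 and the carbon of the five-membered ring that is bonded to both the ring oxygen and the ring nitrogen. C6 is a methylene joined to C5 and Si7, and Si7 carries three hydrogens. F8 and Si7 stand on adjacent carbons. Two molecules are drawn on the product side. One is fluorosilane, where Si7 now bears F8 and three hydrogens. The other is the oxazole with a vinyl group: C6-C5 rises to a double bond, C5 bears one hydrogen and the ring, C6 is a terminal methylene, and the stereocentre at C5 is gone.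

One level throughout, B3LYP-D3(BJ)/def2-SVP, geometries and harmonic frequencies included; 298.15 K, an ideal gas at 1 atm; in this class one molecule passes through the saddle point; each barrier is taken from the reactant at its lowest located minimum. To reach a free energy of activation the electronic barrier is corrected for zero-point energy, for thermal enthalpy and, through minus the temperature times its change, for entropy. The electronic barrier of this step, 31.1 kcal/mol, becomes 30.1 kcal/mol in free energy: the correction amounts to -1.0 kcal/mol. Counted over 138 of the class's steps, the correction has a median of -1.3 kcal/mol; the middle four fifths reach from -2.0 kcal/mol to -0.7 kcal/mol; the step told here lies inside that range. An estimate for a further step of the class: its electronic barrier with 1.3 kcal/mol taken off, give or take 0.7 kcal/mol; at least four counted steps in five bear that out. On this step the rule predicts 29.8 kcal/mol, the calculation finds 30.1 kcal/mol, 0.3 kcal/mol away, inside the margin.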